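`COC[C:7](COC)=[S+:5][O-:1].FC(F)(F)[C:2]#[CH:4]>>COC[C:7]1(COC)[S:5][O:1][CH:4]=[C:2]1C(F)(F)F`

`N#CC[C:7](CC#N)=[S+:5][O-:1].FC(F)(F)[C:2]#[CH:4]>>N#CC[C:7]1(CC#N)[S:5][O:1][CH:4]=[C:2]1C(F)(F)F`

As drawn, from left to right, either reaction is a 1,3-dipolar cycloaddition of a sulfine (a thiocarbonyl oxide) to an alkyne.

The single change between the two structures is on C7 of the sulfine: the methoxymethyl member carries two methoxymethyl groups there, the cyanomethyl member two cyanomethyl groups. Each of these groups is joined to C7 through a methylene carbon, and what differs stands on that methylene, a methoxy group in the one member and a cyano group in the other. The rest of the drawing is shared. The sulfine is a chain of three atoms: C7 is double-bonded to S5, S5 carries a formal positive charge, and O1, singly bonded to S5, carries a formal negative charge. The partner in both members is the same alkyne, with a triple bond between C2 and C4, a trifluoromethyl group on C2 and a hydrogen on C4. Two bonds form, C7-C2 and O1-C4, and no bond breaks as drawn. C7-S5 drops to a single bond, and C2-C4 drops to a double bond. C7, the atom that bears the changed groups, gains a bond in this way. Each product is a five-membered ring of C7, S5, O1, C4 and C2, with sulfur and oxygen bonded to each other and no formal charges. C7 is now a ring carbon with four single bonds, holding its two side groups, and the ring double bond has the trifluoromethyl group on C2 and the hydrogen on C4.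

At 1.0 kcal/mol or less a gap counts as too close to call; all barriers here come from one level, B3LYP-D3(BJ)/def2-SVP, in the gas phase; the two barriers have the same kind of zero: the separated molecules; the geometries come from B3LYP-D3(BJ)/def2-SVP for both kinds of energy, the harmonic frequencies from the same level; a free energy here means 298.15 K and an ideal gas at 1 atm for every molecule; the free energy, unlike the electronic energy, counts that two separate molecules give up free motion to reach one saddle point.

The methoxymethyl member's barrier stands at 4.1 kcal/mol and the cyanomethyl member's at 7.9 kcal/mol in electronic energy; the methoxymethyl member's is the lower by 3.8 kcal/mol.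

In free energy one finds a barrier of 18.7 kcal/mol for the methoxymethyl member and of 22.1 kcal/mol for the cyanomethyl member; between the two lies a gap of 3.4 kcal/mol, the methoxymethyl member being the lower.

The barriers move by +14.6 kcal/mol for the methoxymethyl member and by +14.2 kcal/mol for the cyanomethyl member between electronic energy and free energy: the gap (the cyanomethyl member's barrier less the methoxymethyl member's) goes from +3.8 kcal/mol to +3.4 kcal/mol and so moves by 0.4 kcal/mol.

Across 562 counted pairs of 457 reactions in this class, the sizes of the moves have these medians: 13.5 kcal/mol for a barrier, 0.4 kcal/mol for a gap; for eight of ten gaps the move is 0.7 kcal/mol or less; where the gap is called in electronic energy, in 276 pairs, the order holds in free energy in 221, turns in none and is too close to call in 55; this pair is among those counted.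

With a further pair of the class in view, the estimate of the gap in free energy is the gap in electronic energy, to within 0.7 kcal/mol in eight cases of ten; against a gap's 0.4 kcal/mol, a barrier's own median move is 13.5 kcal/mol: twice as much or more; none of these numbers says how accurate the harmonic treatment is.

With 0.4 kcal/mol, the move of this pair's gap lies within the allowance of 0.7 kcal/mol; the order of the two holds, with the methoxymethyl member the lower in electronic energy as in free energy.

How often such an estimate holds was counted on some computed cases of the class; for further cases it may hold less often.

Oxidised sulfur needs a larger basis than def2-SVP. Outside that comparison, on the same geometries, the more reliable ωB97M-V/def2-TZVP gives electronic barriers of 16.0 kcal/mol for the methoxymethyl member and 19.2 kcal/mol for the cyanomethyl member.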